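Notes on this step, from the drawing: `C/[CH:4]=[CH:2]/[CH:8]=[CH:5]/C=O.FC(F)C[CH:1]=[O:3]>>C[C@H:4]1[CH:2]=[CH:8][C@@H:5](C=O)[O:3][C@@H:1]1CC(F)F`. C4 carries a methyl group and sits at one end of the conjugated chain; C5 sits at the other end and carries the formyl group. C1 is the aldehyde carbon of the partner, with a methylene group next to it and then the carbon bearing the two fluorines; O3 is its oxygen. The step drawn here, read from left to right, is a hetero-Diels-Alder reaction of a diene with a heterodienophile. Two bonds form, C4-C1 and C5-O3. The product is a six-membered ring of C4, C2, C8, C5, O3 and C1, with the methyl group still on C4, the formyl group still on C5 and the difluoroethyl side chain on C1. Reading the two sides against each other, C2-C8 rises to a double bond, while C4-C2, C8-C5 and C1-O3 each drop to a single bond.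

The saddle point is exo, with the formyl group on C5 turned s-trans to the reacting C8-C5 double bond, and the reacting atoms form a ring of six atoms there. It and the minima on both sides were optimised at B3LYP-D3(BJ)/def2-SVP, and every other level below is a single point on those structures. What is open: how high is the barrier, what does the reaction energy come to, and how far do both numbers differ from level to level?

Unless something else is named, an energy here is an electronic energy at B3LYP-D3(BJ)/def2-SVP in the gas phase and a barrier is counted from the separated molecules. The reference number for these notes is a barrier that comes to 22.5 kcal/mol above the separated molecules, in electronic energy at B3LYP-D3(BJ)/def2-SVP in the gas phase. Between the two sides of the step stands a -20.7 kcal/mol reaction energy between the separate, relaxed molecules of the two sides, in electronic energy at B3LYP-D3(BJ)/def2-SVP in the gas phase.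

Keep the functional and change the basis set: what comes out? The calculation now has a barrier that comes to 29.0 kcal/mol above the separated molecules, in electronic energy at B3LYP-D3(BJ)/def2-TZVP//B3LYP-D3(BJ)/def2-SVP in the gas phase. From B3LYP-D3(BJ)/def2-SVP to B3LYP-D3(BJ)/def2-TZVP//B3LYP-D3(BJ)/def2-SVP the barrier, counted from the separated molecules, rises by 6.5 kcal/mol; both barriers are in electronic energy in the gas phase. The reaction itself comes out as a -12.8 kcal/mol reaction energy between the separate, relaxed molecules of the two sides, in electronic energy at B3LYP-D3(BJ)/def2-TZVP//B3LYP-D3(BJ)/def2-SVP in the gas phase.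

Next functional, same two basis sets, in the same order. The first of the pair delivers a barrier that comes to 20.7 kcal/mol above the separated molecules, in electronic energy at PBE0-D3(BJ)/def2-SVP//B3LYP-D3(BJ)/def2-SVP in the gas phase. From B3LYP-D3(BJ)/def2-SVP to PBE0-D3(BJ)/def2-SVP//B3LYP-D3(BJ)/def2-SVP the barrier, counted from the separated molecules, falls by 1.8 kcal/mol; both barriers are in electronic energy in the gas phase. For the reaction it delivers a -29.0 kcal/mol reaction energy between the separate, relaxed molecules of the two sides, in electronic energy at PBE0-D3(BJ)/def2-SVP//B3LYP-D3(BJ)/def2-SVP in the gas phase.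

And the second of the pair? Here the step has a barrier that comes to 26.0 kcal/mol above the separated molecules, in electronic energy at PBE0-D3(BJ)/def2-TZVP//B3LYP-D3(BJ)/def2-SVP in the gas phase. From B3LYP-D3(BJ)/def2-SVP to PBE0-D3(BJ)/def2-TZVP//B3LYP-D3(BJ)/def2-SVP the barrier, counted from the separated molecules, rises by 3.5 kcal/mol; both barriers are in electronic energy in the gas phase. The two sides are separated by a -22.8 kcal/mol reaction energy between the separate, relaxed molecules of the two sides, in electronic energy at PBE0-D3(BJ)/def2-TZVP//B3LYP-D3(BJ)/def2-SVP in the gas phase.

Two levels remain, each with a further functional. One of them yields a barrier that comes to 27.4 kcal/mol above the separated molecules, in electronic energy at M06-2X/6-311+G(d,p)//B3LYP-D3(BJ)/def2-SVP in the gas phase. From B3LYP-D3(BJ)/def2-SVP to M06-2X/6-311+G(d,p)//B3LYP-D3(BJ)/def2-SVP the barrier, counted from the separated molecules, rises by 4.9 kcal/mol; both barriers are in electronic energy in the gas phase. Its number for the reaction is a -24.7 kcal/mol reaction energy between the separate, relaxed molecules of the two sides, in electronic energy at M06-2X/6-311+G(d,p)//B3LYP-D3(BJ)/def2-SVP in the gas phase.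

The last one yields a barrier that comes to 29.0 kcal/mol above the separated molecules, in electronic energy at ωB97M-V/def2-TZVP//B3LYP-D3(BJ)/def2-SVP in the gas phase. From B3LYP-D3(BJ)/def2-SVP to ωB97M-V/def2-TZVP//B3LYP-D3(BJ)/def2-SVP the barrier, counted from the separated molecules, rises by 6.5 kcal/mol; both barriers are in electronic energy in the gas phase. The list closes with a -23.6 kcal/mol reaction energy between the separate, relaxed molecules of the two sides, in electronic energy at ωB97M-V/def2-TZVP//B3LYP-D3(BJ)/def2-SVP in the gas phase.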